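How high is the barrier of this step, and what should I allow for on a next step of its kind?

Begin with the groups that sit on the reacting atoms, and read them off the drawing: `COc1ccccc1[CH2:5][CH2:9][S@@:7](C)=[O:3]>>COc1ccccc1[CH:5]=[CH2:9].C[S:7][OH:3]`. As drawn, from left to right, this step is a sulfoxide syn elimination.

The reactant is a single molecule built on a benzene ring with two substituents on neighbouring ring carbons. One of these ring carbons carries a methoxy group. The other carries an unbranched chain of two methylene carbons, C5 and C9, and the chain ends at a sulfur atom, S7. C5 is the carbon joined to the ring. Besides the ring and C9 it bears two hydrogens, and one of these is the named H5. C9 bears two hydrogens of its own and is joined to S7. S7 bears a methyl group and a doubly bonded oxygen, O3, and it is drawn with a defined configuration. The reacting carbons carry no other substituents: beyond the ring on C5 and S7 on C9, there are hydrogens alone. The hydrogen H5 sits on C5, and the oxygen O3 that receives it is linked to C5 through C9 and S7.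

Two bonds break: H5-C5 and C9-S7. H5-O3 forms, C5-C9 rises to a double bond, and S7-O3 drops to a single bond. One molecule gives two. What is new in the first is a vinyl group on the ring, beside the methoxy group. The second is a small sulfenic acid whose hydroxyl group is new, with the methyl group still on S7.

Barriers from the reactant at its lowest located minimum, in electronic energy, in the gas phase, on geometries optimised at B3LYP-D3(BJ)/def2-SVP. This step's barrier reads 24.2 kcal/mol at B3LYP/def2-SVP and 25.2 kcal/mol at B3LYP-D3(BJ)/def2-SVP, a move by +1.0 kcal/mol. That move has a median of +0.7 kcal/mol in its class (35 steps computed alike) and runs from -0.3 kcal/mol to +1.2 kcal/mol in eight of ten: this step lies inside that span. The barrier at B3LYP/def2-SVP with the class's median added came within 1.0 kcal/mol of the barrier at B3LYP-D3(BJ)/def2-SVP in eight of ten or more of these steps: allow for as much on a next step of the class. On this step itself 24.2 kcal/mol with the median added gives 24.9 kcal/mol, 0.3 kcal/mol from the 25.2 kcal/mol at B3LYP-D3(BJ)/def2-SVP: within that allowance; without the median added the miss is 1.0 kcal/mol; this step is one of the 35 steps counted. With the geometries unchanged, a better level, ωB97M-V/def2-TZVP, gives this step a barrier of 36.6 kcal/mol.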